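Which number should I quote as the barrier of this step?

Let us take the step as drawn: `Cc1ccc(-[n:5]2[n:1][n:7][c:6](C)[n:9]2)cc1>>Cc1ccc([N-:5][N+:9]#[C:6]C)cc1.[N:1]#[N:7]`. The five-membered ring on the left holds four nitrogens and one carbon. N5 carries the para-tolyl group, C6 carries a methyl group, and N9 stands between them. On the other side of the ring, N1 and N7 link N5 to C6. N1 and N7 leave as dinitrogen. Two bonds break, N5-N1 and C6-N7. C6 and N9 stay joined, and the drawn product has a triple bond between them, with a negative charge on N5 and a positive charge on N9.

As drawn, from left to right, this step is a loss of dinitrogen from a 2,5-disubstituted tetrazole to a nitrile imine.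

From the structures alone, the forecaster reasoned that the tolyl group should spread the negative charge over the arene and help the product somewhat. The forecaster expected the nitrile imine to remain a high-energy species. The forecaster concluded that the two new triple bonds would only partly repay the lost ring, and it judged the step to be uphill in electronic energy. For the barrier, the forecaster reasoned that both bonds would have to stretch substantially before the gain from dinitrogen appeared, and it expected the barrier to stand above the reaction energy.

Now we need a convention for every number that comes: energies are given in electronic energy at ωB97M-V/def2-TZVP//B3LYP-D3(BJ)/def2-SVP in the gas phase, unless something else is named, and a barrier is counted from the minimum at the reactant end of the path. On that footing the calculation arrives at a barrier in electronic energy above the minimum at the reactant end of the path at ωB97M-V/def2-TZVP//B3LYP-D3(BJ)/def2-SVP in the gas phase that comes to 47.4 kcal/mol. As to the height of the climb, the blind forecast of 41.0 kcal/mol for the barrier in electronic energy above the minimum at the reactant end of the path at ωB97M-V/def2-TZVP//B3LYP-D3(BJ)/def2-SVP in the gas phase came out 6.4 kcal/mol too low.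

That is one answer to your question, and the kind of energy can be varied next. Zero-point energy is the vibrational energy that a molecule retains even in its lowest state. With that term included, the saddle point stands at a barrier in electronic energy with zero-point energy above the minimum at the reactant end of the path at ωB97M-V/def2-TZVP//B3LYP-D3(BJ)/def2-SVP in the gas phase that comes to 43.7 kcal/mol. Enthalpy comes next, with a barrier in enthalpy above the minimum at the reactant end of the path at ωB97M-V/def2-TZVP//B3LYP-D3(BJ)/def2-SVP in the gas phase that comes to 44.4 kcal/mol. Free energy brings a barrier in free energy (harmonic, 1 atm) above the minimum at the reactant end of the path at ωB97M-V/def2-TZVP//B3LYP-D3(BJ)/def2-SVP in the gas phase that comes to 42.5 kcal/mol. Treating the low modes differently gives a barrier in free energy (low modes after Grimme, 1 atm) above the minimum at the reactant end of the path at ωB97M-V/def2-TZVP//B3LYP-D3(BJ)/def2-SVP in the gas phase that comes to 42.9 kcal/mol. The standard state is the remaining switch, and there the calculation has a barrier in free energy (harmonic, 1 M) above the minimum at the reactant end of the path at ωB97M-V/def2-TZVP//B3LYP-D3(BJ)/def2-SVP in the gas phase that comes to 42.5 kcal/mol and a barrier in free energy (low modes after Grimme, 1 M) above the minimum at the reactant end of the path at ωB97M-V/def2-TZVP//B3LYP-D3(BJ)/def2-SVP in the gas phase that comes to 42.9 kcal/mol.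

Now keep the structures in place and change the method instead. On the geometries optimised at B3LYP-D3(BJ)/def2-SVP, the saddle point's and those of the minima on both sides, the barrier in electronic energy above the minimum at the reactant end of the path in the gas phase comes to 39.7 kcal/mol at B3LYP-D3(BJ)/def2-SVP, 38.9 kcal/mol at B3LYP/6-31G(d), 46.9 kcal/mol at ωB97X-D/6-311+G(d,p), 50.4 kcal/mol at ωB97X-D/def2-SVP and 47.4 kcal/mol at ωB97M-V/def2-TZVP. Taking the methods in turn, set against B3LYP-D3(BJ)/def2-SVP, B3LYP/6-31G(d)//B3LYP-D3(BJ)/def2-SVP moves the barrier, counted from the minimum at the reactant end of the path, by 0.7 kcal/mol, which counts as about the same, both in electronic energy in the gas phase. Next, set against B3LYP-D3(BJ)/def2-SVP, ωB97X-D/6-311+G(d,p)//B3LYP-D3(BJ)/def2-SVP raises the barrier, counted from the minimum at the reactant end of the path, by 7.2 kcal/mol, both in electronic energy in the gas phase. Finally, set against B3LYP-D3(BJ)/def2-SVP, ωB97X-D/def2-SVP//B3LYP-D3(BJ)/def2-SVP raises the barrier, counted from the minimum at the reactant end of the path, by 10.7 kcal/mol, both in electronic energy in the gas phase.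

That leaves the place where the step leads. The step ends with a reaction energy of 21.7 kcal/mol in electronic energy between the minima at the two ends of the path at ωB97M-V/def2-TZVP//B3LYP-D3(BJ)/def2-SVP in the gas phase. The calculation also has a reaction energy of 19.7 kcal/mol in electronic energy between the minima at the two ends of the path at B3LYP-D3(BJ)/def2-SVP in the gas phase. The blind forecast of 20.0 kcal/mol for the reaction energy in electronic energy between the minima at the two ends of the path at ωB97M-V/def2-TZVP//B3LYP-D3(BJ)/def2-SVP in the gas phase came out 1.7 kcal/mol too low, which counts as a hit.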